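`CC[c:8]1o[cH:1][cH:9][cH:7]1.C[N:3]=[O:2]>>CC[C@:8]12O[C@H:1]([CH:9]=[CH:7]1)[O:2][N:3]2C`

`CC(=O)N[c:8]1o[cH:1][cH:9][cH:7]1.C[N:3]=[O:2]>>CC(=O)N[C@@:8]12O[C@@H:1]([CH:9]=[CH:7]1)[O:2][N:3]2C`

Read from left to right, both reactions drawn here are of one class: each is a hetero-Diels-Alder reaction of a diene with a heterodienophile.

Same in the ethyl member and the acetamido member: the partner is nitrosomethane, a methyl group on N3 with N3-O2 as a double bond, and the other molecule is a furan with one substituent, on C8. Going round the five-membered ring: C8, the ring oxygen, C1, C9, C7, and back to C8. C1, C9 and C7 each carry one hydrogen. Two bonds form in both members: C8-N3 and C1-O2. No bond breaks. C7-C9 rises to a double bond. C8-C7 drops to a single bond, C9-C1 drops to a single bond, and N3-O2 drops to a single bond.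

The one group that changes is the substituent on C8: ethyl in the ethyl member; acetamido, joined through its amide nitrogen, in the acetamido member. It stands directly on a reacting atom, C8, the carbon that takes the new bond to N3.

Each product is bicyclic. A new six-membered ring runs C8, N3, O2, C1, C9, C7, and the old ring oxygen bridges C8 and C1. C8 now carries the substituent, the ring oxygen, C7 and N3. C1 carries the ring oxygen, O2, C9 and its hydrogen. N3 keeps its methyl group.

The zero of both barriers is the separated molecules; the numbers compared are electronic energies at B3LYP-D3(BJ)/def2-SVP; two barriers that lie 1.0 kcal/mol or less apart count as too close to call; one set of geometries, from the gas phase, serves both media. Each member's transition state is the exo one; the endo paths are not compared here.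

In the gas phase the calculation gives 16.6 kcal/mol for the ethyl member and 17.8 kcal/mol for the acetamido member; between the two lies a gap of 1.2 kcal/mol, the ethyl member being the lower.

For the ethyl member the barrier in a conductor-like polarizable continuum model of toluene is 16.2 kcal/mol, for the acetamido member it is 18.3 kcal/mol, a gap of 2.1 kcal/mol with the ethyl member as the lower.

The change from the gas phase to the conductor-like model of toluene moves the ethyl member's barrier by -0.4 kcal/mol and the acetamido member's by +0.5 kcal/mol; the acetamido member's barrier less the ethyl member's makes a gap of +1.2 kcal/mol before the change and of +2.1 kcal/mol after, a move of 0.9 kcal/mol.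

With 507 pairs of 515 reactions of this class counted, by size, the median move is 0.5 kcal/mol for a barrier and 0.3 kcal/mol for a gap, and eight gaps of ten move by 0.7 kcal/mol or less; among the 355 pairs with a called gap in the gas phase the order is the same in the conductor-like model of toluene for 337, the other way round for none and too close to call for 18; this pair is among those counted.

As for a further pair of this class, the estimate of the gap in the conductor-like model of toluene is the gap in the gas phase, to within 0.7 kcal/mol in eight cases of ten; a barrier by itself moves by 0.5 kcal/mol in the median, more than a gap (0.3 kcal/mol) but less than twice as far; these numbers are on the change of medium alone, not on how true the continuum model is.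

With 0.9 kcal/mol, the move of this pair's gap lies beyond the allowance of 0.7 kcal/mol; and the order stands: the lower barrier is the ethyl member's in the gas phase and in the conductor-like model of toluene.

How often such an estimate holds was counted on some computed cases of the class; for further cases it may hold less often.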